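In `C/[C:7](C[N:3](C)[CH:5]=O)=[CH:9]\N>>C[C:7]1([CH:9](N)[CH:5]=O)C[N:3]1C`, a formyl group with its carbon C5 sits on N3, which also bears a methyl group and a methylene link to C7, while C7 carries a methyl group and a double bond to C9, and C9 carries an amino group and one hydrogen. The class of this step gathers steps that start from one molecule, drawn from two public data sets and recomputed alike, in each of which, as here, a carbon-carbon bond forms, a carbon-nitrogen bond forms, a carbon-nitrogen bond breaks and a carbon-carbon double bond becomes a single bond. The sorting looks at the changing bonds and at which of them share an atom, at nothing beyond in the molecule; the members hold up to 10 non-hydrogen atoms. The reactant is an open-chain formamide, and C7 and C9 with the amino group make up its enamine unit. The new bond C5-C9 forms between the formyl carbon and the alkene carbon that holds the amino group. The new bond N3-C7 forms between the amide nitrogen and the alkene carbon that holds the methyl group. N3-C5 breaks, and C7-C9 drops to a single bond. At the saddle point, the reacting atoms N3, C5, C9 and C7 form a ring of four atoms. The product has a new ring of three atoms, made up of N3, C7 and the methylene carbon. In it, N3 bears the methyl group as its one substituent outside the ring, and C7 bears a methyl group and C9. C9 now bears the amino group, one hydrogen and the formyl group, which makes C5 an aldehyde carbon. Counted from the minimum at the reactant end of the path: electronic energies, gas phase, geometries from B3LYP-D3(BJ)/def2-SVP throughout. At B3LYP/def2-SVP this step's barrier is 75.1 kcal/mol, at B3LYP-D3(BJ)/def2-SVP 74.6 kcal/mol: a move by -0.5 kcal/mol. Over 182 steps of the class, computed alike, that change has a median of -0.7 kcal/mol; its middle eight tenths run from -1.8 kcal/mol to +0.2 kcal/mol: this step lies inside that span. A median move of -0.7 kcal/mol is less than the scatter around it: the allowance counts for more than the median; the barrier at B3LYP-D3(BJ)/def2-SVP of a next step computed alike is estimated by its barrier at B3LYP/def2-SVP with the class's median added, give or take 1.1 kcal/mol: the sum lay that near in eight of ten or more of the steps counted. Taken as it is, this step's barrier at B3LYP/def2-SVP misses the one at B3LYP-D3(BJ)/def2-SVP by 0.5 kcal/mol; adding the median gives 74.4 kcal/mol and leaves 0.2 kcal/mol: within the allowance. The 182 steps counted include this step.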